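`CO/[CH:7]=[CH:3]/[CH:9]=[CH2:5].N#C/[CH:4]=[CH:6]/Cl`

Let us draw the ring of atoms in which the bonds change: C5, C9, C3, C7, C6 and C4, six reacting atoms closed into a ring at the saddle point, in the endo arrangement. The diene `CO/[CH:7]=[CH:3]/[CH:9]=[CH2:5]` carries its methoxy group on C7 and ends in the methylene carbon C5. Its partner `N#C/[CH:4]=[CH:6]/Cl` has the cyano group on C4 and the chlorine on C6. Going round the ring, C5-C4 forms and C7-C6 forms. C9-C3 rises to a double bond. C5-C9 drops to a single bond, C3-C7 drops to a single bond, and C4-C6 drops to a single bond. What we end with is the cyclohexene `CO[C@H]1C=CC[C@@H](C#N)[C@@H]1Cl`, with methoxy, chlorine and cyano groups on three neighbouring ring carbons.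

Now we need energies, and before any of them a convention: the level is B3LYP-D3(BJ)/def2-SVP in the gas phase and the energies are given in electronic energy, unless something else is named; a barrier is counted from the separated molecules. The saddle point and the minima on both sides are optimised there, and every other level is a single point on those structures.

How high is the barrier at the geometry's own level? We get a barrier of 14.9 kcal/mol in electronic energy above the separated molecules at B3LYP-D3(BJ)/def2-SVP in the gas phase. What do the other levels make of the same saddle point? We take them by name, one after another. Next on the board we write a barrier of 17.3 kcal/mol in electronic energy above the separated molecules at M06-2X/6-311+G(d,p)//B3LYP-D3(BJ)/def2-SVP in the gas phase. Then comes a barrier of 20.7 kcal/mol in electronic energy above the separated molecules at ωB97M-V/def2-TZVP//B3LYP-D3(BJ)/def2-SVP in the gas phase. Under it stands a barrier of 20.4 kcal/mol in electronic energy above the separated molecules at ωB97X-D/6-311+G(d,p)//B3LYP-D3(BJ)/def2-SVP in the gas phase. The remaining entry is a barrier of 18.9 kcal/mol in electronic energy above the separated molecules at ωB97X-D/def2-SVP//B3LYP-D3(BJ)/def2-SVP in the gas phase.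

And the reaction energy? The geometry's own level has a reaction energy of -39.3 kcal/mol in electronic energy between the separate, relaxed molecules of the two sides at B3LYP-D3(BJ)/def2-SVP in the gas phase. Beside it we note a reaction energy of -42.7 kcal/mol in electronic energy between the separate, relaxed molecules of the two sides at M06-2X/6-311+G(d,p)//B3LYP-D3(BJ)/def2-SVP in the gas phase. Then we write a reaction energy of -42.2 kcal/mol in electronic energy between the separate, relaxed molecules of the two sides at ωB97M-V/def2-TZVP//B3LYP-D3(BJ)/def2-SVP in the gas phase. We add a reaction energy of -42.5 kcal/mol in electronic energy between the separate, relaxed molecules of the two sides at ωB97X-D/6-311+G(d,p)//B3LYP-D3(BJ)/def2-SVP in the gas phase. The column closes with a reaction energy of -46.2 kcal/mol in electronic energy between the separate, relaxed molecules of the two sides at ωB97X-D/def2-SVP//B3LYP-D3(BJ)/def2-SVP in the gas phase.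

How far does each barrier stand from that of the geometry's own level? In the same order of names: set against B3LYP-D3(BJ)/def2-SVP, M06-2X/6-311+G(d,p)//B3LYP-D3(BJ)/def2-SVP raises the barrier, counted from the separated molecules, by 2.4 kcal/mol, both in electronic energy in the gas phase. Set against B3LYP-D3(BJ)/def2-SVP, ωB97M-V/def2-TZVP//B3LYP-D3(BJ)/def2-SVP raises the barrier, counted from the separated molecules, by 5.7 kcal/mol, both in electronic energy in the gas phase. Set against B3LYP-D3(BJ)/def2-SVP, ωB97X-D/6-311+G(d,p)//B3LYP-D3(BJ)/def2-SVP raises the barrier, counted from the separated molecules, by 5.4 kcal/mol, both in electronic energy in the gas phase. Set against B3LYP-D3(BJ)/def2-SVP, ωB97X-D/def2-SVP//B3LYP-D3(BJ)/def2-SVP raises the barrier, counted from the separated molecules, by 3.9 kcal/mol, both in electronic energy in the gas phase.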